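Three bonds are at stake in `CC(C)(C1OCCO1)[C:1]#[CH:2].C[S:8][OH:7]>>CC(C)(C1OCCO1)[C:1](=[CH2:2])[S@:8](C)=[O:7]`: C2-H7 and C1-S8 have to form, and O7-H7 has to break. Let us read the two molecules off the board. In `[CH:2]#[C:1]C(C)(C)C1OCCO1`, the alkyne has C2 at its open end, carrying one hydrogen, while C1 is joined to a carbon with two methyl groups, and that carbon also bears a five-membered ring with two oxygen atoms. In `C[S:8][OH:7]`, S8 carries a methyl group and O7, and O7 carries H7. On the right of the arrow stands `[CH2:2]=[C:1]([S@:8](C)=[O:7])C(C)(C)C1OCCO1`: the former H7 is now bonded to C2, S8 is bonded to C1, and S8 keeps its methyl group and O7, drawn with a double bond. C2-C1 is drawn triple on the left and double on the right. The step drawn here, read from left to right, is a syn addition of a sulfenic acid to an alkyne over five centres, giving the vinyl sulfoxide.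

We keep one set of structures on the board: the saddle point and the minima on both sides were optimised at B3LYP-D3(BJ)/def2-SVP, and every other level we quote is a single point on those structures. Two questions stay open for us. How high does the saddle point stand above the two separated molecules, and how far does that number differ from one level to the next? What follows is electronic energy at B3LYP-D3(BJ)/def2-SVP in the gas phase, with each barrier counted from the separated molecules, wherever nothing else is named.

We take the other two levels one at a time, and ask what each step away from the level of the geometry does to the barrier. For the first of them, in electronic energy in the gas phase, the change from B3LYP-D3(BJ)/def2-SVP to B3LYP/def2-SVP//B3LYP-D3(BJ)/def2-SVP raises the barrier, counted from the separated molecules, by 9.8 kcal/mol. For the second, in electronic energy in the gas phase, the change from B3LYP-D3(BJ)/def2-SVP to PBE0-D3(BJ)/def2-SVP//B3LYP-D3(BJ)/def2-SVP lowers the barrier, counted from the separated molecules, by 2.1 kcal/mol.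

What, then, are the barriers themselves? We write them down in the same order of levels, starting from the level of the geometry. Keeping the structures of the saddle point and of the minima on both sides as B3LYP-D3(BJ)/def2-SVP gave them, the barrier in electronic energy above the separated molecules in the gas phase is 5.3 kcal/mol at B3LYP-D3(BJ)/def2-SVP, 15.1 kcal/mol at B3LYP/def2-SVP and 3.2 kcal/mol at PBE0-D3(BJ)/def2-SVP.

How do the two sides of the step stand against each other in energy? The calculation gives a -27.6 kcal/mol reaction energy at B3LYP-D3(BJ)/def2-SVP in the gas phase, in electronic energy, between the separate, relaxed molecules of the two sides. Beside it we write a -16.8 kcal/mol reaction energy at B3LYP/def2-SVP//B3LYP-D3(BJ)/def2-SVP in the gas phase, in electronic energy, between the separate, relaxed molecules of the two sides. The last entry on the board is a -31.7 kcal/mol reaction energy at PBE0-D3(BJ)/def2-SVP//B3LYP-D3(BJ)/def2-SVP in the gas phase, in electronic energy, between the separate, relaxed molecules of the two sides. Outside that comparison, ωB97M-V/def2-TZVP, which benchmarks usually find more accurate, gives this step a barrier of 12.8 kcal/mol and a reaction energy of -29.4 kcal/mol on the same geometries.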